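Bonds to make and break in `COC(=O)C[C:8]1=[C:10](Cl)[C:4](=[O:2])[C:7](=[O:1])[O:5]1>>COC(=O)C[C:8]([C:10](Cl)=[C:4]=[O:2])=[O:5].[C-:7]#[O+:1]`: O5-C7 and C7-C4 break, and no atom pair ends up bonded that was unbonded in the reactant. Everything else is a change of bond order between atoms that stay joined.

Reading the reactant, `COC(=O)C[C:8]1=[C:10](Cl)[C:4](=[O:2])[C:7](=[O:1])[O:5]1` is a five-membered ring of C8, C10, C4, C7 and O5. C8 and C10 share the ring double bond. C8 also carries the side chain, a methylene group attached to the methyl ester group, and C10 carries the chlorine. C4 and C7 are neighbouring carbonyl carbons, with O2 on C4 and O1 on C7. O5 is the ring oxygen, sitting between C7 and C8.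

Now the cuts. C7 has three neighbours in the ring compound: C4, O5 and O1. Once O5-C7 and C7-C4 are gone, C7 keeps O1 alone, and that pair leaves as carbon monoxide, `[C-:7]#[O+:1]`. C7-O1 is drawn double in the reactant and triple in the product, with a formal negative charge on C7 and a formal positive charge on O1.

The rest of the ring becomes an open chain, `COC(=O)C[C:8](=[O:5])[C:10](Cl)=[C:4]=[O:2]`. At O5, the bond to C7 is lost and O5-C8 rises to a double bond, which makes C8 a ketone carbon. C10-C8 drops to a single bond. C4-C10 rises to a double bond. C4 now has two double bonds, one to C10 and one to O2, which gives a ketene end with the chlorine on C10. Note to self: C4-O2 is drawn double on both sides, so the drawing gives it no change. The side chain and the ester group hold no bond that changes.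

How high is the barrier to this ring opening?

No structure was relaxed in a solvent: each number there rests on single points at the gas-phase geometries and is set against the gas phase; energies are electronic, at B3LYP-D3(BJ)/def2-SVP, the barrier counted from the minimum at the reactant end of the path; 0.5 kcal/mol or less counts as about the same. The calculation gives this ring opening a barrier of 28.7 kcal/mol in the gas phase. In the conductor-like model acetonitrile raises the barrier by 3.1 kcal/mol and toluene raises it by 1.6 kcal/mol. In SMD acetonitrile raises the barrier by 4.6 kcal/mol and toluene raises it by 2.8 kcal/mol. For acetonitrile SMD leaves the barrier 1.5 kcal/mol above the conductor-like model's, the larger of the two gaps between the models. The charges are IAO charges. The labelled atoms are, as drawn, the ring atoms C8, C10, C4, C7 and O5 of the reactant plus the carbonyl oxygens O1 on C7 and O2 on C4, and the bonds changing at them are O5-C7, C7-C4, O5-C8, C7-O1, C4-C10, C10-C8 and C4-O2. The labelled atoms bear about as much charge, whatever its sign, at the transition state as at the reactant end of the path. In every 100 steps computed alike whose labelled atoms bear about as much charge, signs aside, at the transition state, acetonitrile in the conductor-like model lowers the barrier in 48, raises it in 17 and leaves it about the same in 35: this step belongs to the 17 with the higher barrier; in SMD acetonitrile raises this step's barrier.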